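Only the structures, the bonds that change, the level and the medium were open to the forecaster, and no number of the calculation. The step as drawn is `CS[C:7](=[S:3])[O:6][CH2:8][CH2:2]c1c(F)c(F)c(F)c(F)c1F>>CS[C:7]([SH:3])=[O:6].Fc1c(F)c(F)c([CH:2]=[CH2:8])c(F)c1F`. The step drawn here, read from left to right, is a Chugaev elimination. The reactant `CS[C:7](=[S:3])[O:6][CH2:8][CH2:2]c1c(F)c(F)c(F)c(F)c1F` has C7 bonded to a methylthio group, to S3 and to O6. O6 is joined to the methylene carbon C8, and C8 is joined to C2, which bears H2 and a pentafluorophenyl ring. The products are `CS[C:7](=[O:6])[SH:3]` and `[CH2:8]=[CH:2]c1c(F)c(F)c(F)c(F)c1F`. As drawn, H2-S3 forms, and H2-C2 and C8-O6 break. C2-C8 rises to a double bond, O6-C7 rises to a double bond, and C7-S3 drops to a single bond.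

The forecaster pictured S3 reaching over to H2 through a ring of six atoms. The forecaster reasoned that the pentafluorophenyl ring would make H2 noticeably acidic. It reasoned that the methylthio group on C7 would make S3 more basic. Both effects should bring the barrier below that of an unactivated analogue. The forecaster argued that the strong carbon-oxygen bond would have to break with no solvent to help, and that this would hold the barrier up. At the saddle point C8-O6 should be stretched beyond a normal single bond yet not severed. H2-C2 should be clearly elongated. The forecaster concluded that bond breaking and bond forming would stand at comparable stages, and that the transition state would be central.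

The calculation now takes up these questions. The path runs in one stage. The optimised structures have an H2-C2 distance of 1.10 Å at the reactant end of the path and an H2-C2 distance of 1.30 Å at the transition state. The forecast of 1.40 Å for H2-C2 came out 0.10 Å too long, which counts as a hit. The carbon-oxygen bond runs from a C8-O6 distance of 1.43 Å at the reactant end of the path to a C8-O6 distance of 1.97 Å at the transition state. The forecast of 2.05 Å for C8-O6 came out 0.08 Å too long, which counts as a hit. Across the ring, the sulfur end shows an H2-S3 distance of 1.71 Å and then an H2-S3 distance of 1.35 Å at the product end of the path. The saddle point also has an angle H2-C2-C8-O6 of -20° at the transition state.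

By bond order is meant the Wiberg bond order in the IAO basis, by charge the IAO charge, at B3LYP-D3(BJ)/def2-SVP. The transition state has a bond order of 0.50 for H2-C2 at the transition state, a bond order of 0.39 for C8-O6 and a bond order of 0.40 for H2-S3. Further round the ring stand a bond order of 1.31 for C2-C8, a bond order of 1.49 for O6-C7 and a bond order of 1.28 for C7-S3. The charges show O6 with a charge of -0.30 e at the reactant end of the path and O6 with a charge of -0.39 e at the transition state. The migrating atom appears as H2 with a charge of 0.16 e at the reactant end of the path and H2 with a charge of 0.16 e at the transition state. How far have the bonds come? H2-S3 has made 41% of its change in bond order, H2-C2 has made 47% of its change in bond order and C8-O6 has made 58% of its change in bond order. On average the three forming and breaking bonds stand at 49% of their change in bond order. The blind forecast that the transition state would be central holds: the saddle point is central.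

Energies come next. The setting, unless another is named: electronic energy with zero-point energy, PBE0-D3(BJ)/def2-TZVP//B3LYP-D3(BJ)/def2-SVP, the gas phase, with a barrier measured from the reactant at its lowest located minimum. The calculation assigns the step a reaction energy that comes to 8.9 kcal/mol between the separate, relaxed molecules of the two sides, in electronic energy with zero-point energy at PBE0-D3(BJ)/def2-TZVP//B3LYP-D3(BJ)/def2-SVP in the gas phase. A continuum medium is a further question. Going from the gas phase to the SMD (solvation model based on density) continuum model of acetonitrile at B3LYP-D3(BJ)/def2-SVP, in electronic energy, moves the barrier, counted from the reactant at its lowest located minimum, by 0.1 kcal/mol: the two values count as about the same. Level after level on the same structures (the saddle point and the minima on both sides, from B3LYP-D3(BJ)/def2-SVP), the barrier in electronic energy with zero-point energy above the reactant at its lowest located minimum in the gas phase reads 33.9 kcal/mol at B3LYP-D3(BJ)/def2-SVP, 32.9 kcal/mol at B3LYP-D3(BJ)/def2-TZVP, 40.7 kcal/mol at M06-2X/6-311+G(d,p), 41.4 kcal/mol at M06-2X/def2-TZVP and 35.3 kcal/mol at PBE0-D3(BJ)/def2-TZVP. The blind forecast of 34.0 kcal/mol for the barrier in electronic energy with zero-point energy above the reactant at its lowest located minimum at PBE0-D3(BJ)/def2-TZVP//B3LYP-D3(BJ)/def2-SVP in the gas phase came out 1.3 kcal/mol too low, which counts as a hit.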